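Which bonds change in this step, and what does the calculation give for its barrier?

Begin with the groups on the reacting atoms, which the drawing gives you: `C/[N:3]=[CH:8]/[CH:2]=[C:5](/c1cccnc1)[O:6][C:4](C)=O>>C[N:3](/[CH:8]=[CH:2]\[C:5](c1cccnc1)=[O:6])[C:4](C)=O`.

The step drawn here, read from left to right, is a 1,5-shift of an acyl group from oxygen to nitrogen.

In the reactant, N3 carries a methyl group and is double-bonded to C8, an imine nitrogen. C8 and C2 each carry one hydrogen and are joined by a single bond. C2 is double-bonded to C5, and C5 bears two substituents: O6 and a pyridine ring, with one ring carbon between the point of attachment and the ring nitrogen. O6 links C5 to C4, the carbonyl carbon of an acetyl group, and this end of the molecule is an enol ester. A chain of five atoms, N3, C8, C2, C5 and O6, connects the imine nitrogen to the oxygen that holds the acetyl group.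

In the product, the acetyl group is bonded to N3, which has three carbon neighbours: the methyl carbon, C4 and C8. N3 is now an amide nitrogen. C5 is a ketone carbon, with O6 as its oxygen and C2 and the pyridine ring as its neighbours.

N3-C4 forms and O6-C4 breaks: C4 passes from O6 to N3. Along the chain, N3-C8 drops to a single bond, C8-C2 rises to a double bond, C2-C5 drops to a single bond, and C5-O6 rises to a double bond.

Nothing was optimised in a solvent model: the gas-phase geometries are kept, and the energy in such a model is computed on them as they are; a barrier is counted from the reactant at its lowest located minimum; the barriers told here are electronic energies, all at B3LYP-D3(BJ)/def2-SVP.

The barrier of this step is 7.2 kcal/mol in the gas phase, 6.9 kcal/mol in a conductor-like polarizable continuum model of toluene: the change of medium shifts the barrier by -0.3 kcal/mol.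

Looking at all 155 counted steps of this class, the median shift of the barrier is -0.9 kcal/mol; eight of ten lie between -1.5 kcal/mol and -0.2 kcal/mol; this step is one of the counted; it lies within that span.

Should a further step of the class come up, take 0.9 kcal/mol off the value in the gas phase, and the result estimates that step's barrier in the conductor-like model of toluene; the margin on that is 0.7 kcal/mol (so far does the span reach from its median); what the margin covers is the shift's spread among the counted steps, not a model's error; more than half of the median shift is margin here (0.7 kcal/mol of 0.9 kcal/mol): the direction carries to a further step, the size much less so.

For the step at hand, 7.2 kcal/mol less 0.9 kcal/mol gives 6.3 kcal/mol, beside 6.9 kcal/mol computed in the conductor-like model of toluene; the two lie 0.6 kcal/mol apart, inside the margin; had nothing been taken off, only 0.3 kcal/mol would lie between the two: this step is served better without the rule.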